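What sits at the reacting atoms of this step, and how far along its path does the saddle point lie?

Good question; take it slowly, and begin with the groups on the reacting atoms, as the drawing has them: `COc1ccc([C:2]#[N+:1][N-:9]C)cc1.Cl[C:8]#[CH:6]>>COc1ccc(-[c:2]2[n:1][n:9](C)[c:8](Cl)[cH:6]2)cc1`.

As drawn, from left to right, this step is a 1,3-dipolar cycloaddition of a nitrile imine to an alkyne.

Let us read the partners one at a time. The nitrile imine `C[N-:9][N+:1]#[C:2]c1ccc(OC)cc1` holds a chain of three reacting atoms: C2, N1 and N9. C2 is the carbon end of that chain. It is drawn with a triple bond to N1, and it carries a phenyl ring, which bears a methoxy group on the ring carbon opposite the point of attachment. N1, the middle atom, has the formal positive charge and carries no group of its own. N9, the other end of the chain, has the formal negative charge and carries a methyl group.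

The alkyne `[CH:6]#[C:8]Cl` is smaller. Its two carbons, C6 and C8, are joined by the triple bond C6-C8. C8 carries the chlorine atom, and C6 carries a hydrogen atom.

Now look at what has to happen between these structures. Two bonds form. C2-C6 joins the carbon that bears the phenyl ring to the alkyne carbon that bears hydrogen. N9-C8 joins the nitrogen that bears the methyl group to the alkyne carbon that bears chlorine. Every atom of both partners is found again in the product.

That product, `COc1ccc(-[c:2]2[cH:6][c:8](Cl)[n:9](C)[n:1]2)cc1`, has a five-membered ring made of C2, N1, N9, C8 and C6, with its two nitrogen atoms adjacent. Walk around the ring and you can check each position: C2 keeps the phenyl ring with its methoxy group, N1 carries no group, N9 keeps the methyl group, C8 keeps the chlorine atom, and C6 keeps its hydrogen atom. C2-N1 and C6-C8, each drawn as a triple bond in its partner, stand as ring bonds in the product.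

At the saddle point, the reacting atoms form a ring of five atoms. The question for that structure is how far C2-C6 and N9-C8 have come on their way.

How far a bond has come means the share that it has made of its change in Wiberg bond order between the path's two ends; energies are electronic, at B3LYP-D3(BJ)/def2-SVP, in the gas phase, counted from the complex of the two partners. The step has a barrier of 7.2 kcal/mol and a reaction energy of -113.1 kcal/mol. The saddle point in numbers: C2-C6 2.43 Å (bond order 0.19) and N9-C8 2.41 Å (bond order 0.17). At the saddle point the two forming bonds have come 14% of their way on the mean; its class, 163 steps computed alike, has a median of 15%, with eight of ten from 13% to 16%: this step lies at the lower edge of that span, within a point of its end. These steps split at their median reaction energy, -107.9 kcal/mol: the more downhill half has its saddle points at a median of 14%, the other half at 16%: 2 points apart, the more downhill half the less far along, but step by step the tie is weak (a correlation of +0.41 between reaction energy and progress; under +0.50): in this class the two halves do not part clearly; this step is of the more downhill half. The 167 classes computed alike, cut in three by their median reaction energies: in the most downhill third (-107.9 kcal/mol to -35.0 kcal/mol) the classes' saddle points lie at a median of 26%, in the middle third at 39%, in the third at the uphill end (-7.8 kcal/mol to +38.4 kcal/mol) at 51%; this step's class, at -107.9 kcal/mol, is of the first third; for related steps textbooks know this direction, the more downhill the earlier the saddle point, as the Hammond postulate. A next step of this step's class has 2 points to allow for around the class's median: eight of ten or more of its steps keep within that.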